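Let us put the drawing on the board and read it slowly: `CS(=O)(=O)[N:7]=[N+:2]=[N-:4].CO/[CH:3]=[CH:1]\C>>CO[C@@H:3]1[N:7](S(C)(=O)=O)[N:2]=[N:4][C@@H:1]1C`. One molecule is the azide, a chain of three nitrogens. N7 carries the methylsulfonyl group, N2 sits in the middle with the formal positive charge, and N4 is the terminal atom with the formal negative charge. The other molecule is the alkene. C3 carries the methoxy group through its oxygen, C1 carries a methyl group, and each of these two carbons also bears one hydrogen. As drawn, from left to right, this step is a 1,3-dipolar cycloaddition of an azide to an alkene.

Now the bookkeeping. Two bonds form, N7-C3 and N4-C1. N7-N2 drops to a single bond, C3-C1 drops to a single bond, and N2-N4 is drawn double on both sides. The ring of the drawn product has five atoms: going round, we meet C3, N7, N2, N4 and C1. The sulfonyl-bearing nitrogen is now joined to the methoxy-bearing carbon, and the terminal nitrogen to the methyl-bearing carbon.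

That is all the drawing tells us about the two ends, and the path between them is still open. We fix our terms before any number comes in. The level is B3LYP-D3(BJ)/def2-SVP in the gas phase, the energies are given in electronic energy and a barrier is counted from the complex of the two partners, unless something else is named. The bond orders are of Wiberg's kind, in the IAO basis and the charges are IAO charges.

Where on the path does the transition state lie? 34% of the stretch of the path in which the bonds change lies before the transition state. And how high does it stand? The calculation gives a barrier of 15.1 kcal/mol above the complex of the two partners, in electronic energy at B3LYP-D3(BJ)/def2-SVP in the gas phase. Beside it we write a barrier of 19.3 kcal/mol above the complex of the two partners, in electronic energy at ωB97M-V/def2-TZVP//B3LYP-D3(BJ)/def2-SVP in the gas phase.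

How far have the forming bonds come at the transition state? At the transition state the two forming bonds stand, on average, at 31% of their change in bond order; under 40% counts as early and over 60% as late, so it is early; the per cent of the stretch measures something else, the place on the way. And which of the two has come further there? N4-C1 is further along than N7-C3 at the transition state.

Now we walk on along the path and keep our eyes on N4-C1 and N7-C3. Once 51% of the stretch of the path in which the bonds change lies behind, the electronic energy at B3LYP-D3(BJ)/def2-SVP in the gas phase has come to 12.1 kcal/mol above the complex of the two partners; N7-C3 measures 2.25 Å (bond order 0.31), N4-C1 measures 1.72 Å (0.72).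

Do these two bonds change together or one after the other? Along the path N7-C3 lags behind N4-C1. And at what place on the stretch does each bond reach the midpoint of its change? N4-C1 has made half of its change by 38% of the stretch of the path in which the bonds change, and N7-C3 has made half of its change by 67% of that stretch. The path runs in one stage.

We turn again to N7 and C3, the sulfonyl-bearing nitrogen and the methoxy-bearing carbon. Once 97% of the stretch of the path in which the bonds change lies behind, the electronic energy at B3LYP-D3(BJ)/def2-SVP in the gas phase has come to 8.8 kcal/mol below the complex of the two partners; N7-C3 measures 1.60 Å (bond order 0.83), N4-C1 measures 1.48 Å (0.97). The point at 97% of that stretch is not the path's end: its energy stands 13.4 kcal/mol above the minimum at the product end of the path. The step has a -22.2 kcal/mol reaction energy between the minima at the two ends of the path, in electronic energy at B3LYP-D3(BJ)/def2-SVP in the gas phase.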